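Question: how does the boat-shaped rearrangement of `[CH2:2]=[C:1](C)[O:5][CH2:8]/[CH:6]=[CH:3]/C(F)(F)F` to `C=C[C@@H](CC(C)=O)C(F)(F)F` run along its path, where does its transition state lie, and how high is the barrier?

Start with what is drawn. C1 carries a methyl group, a double bond to the methylene end C2, and a single bond to the oxygen O5. O5 is bonded to the methylene carbon C8, C8 to C6, and C6 is doubly bonded to C3. C3 carries the trifluoromethyl group. In the product C3 is a stereocentre bonded to C2, O5 is the oxygen of a ketone, and C6 and C8 make up a vinyl group. The labelled reaction is `C[C:1](=[CH2:2])[O:5][CH2:8]/[CH:6]=[CH:3]/C(F)(F)F>>C[C:1]([CH2:2][C@@H:3](C(F)(F)F)[CH:6]=[CH2:8])=[O:5]`. C2-C3 forms and O5-C8 breaks. C1-O5 rises to a double bond, and so does C8-C6. C2-C1 drops to a single bond, and so does C6-C3. At the transition state the reacting atoms form a ring of six atoms, in the boat shape.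

What would one expect from the structures alone? The forecaster reasoned that a shift of this kind should pass through a single cyclic transition state, so that the path would be smooth and have no intermediate. It thought that the methyl group on C1 should help the ketone to form. The forecaster argued that the trifluoromethyl group would make C3 poor in electrons and would hold back the new bond there. It also assumed that the boat shape should cost something against a chair, so the barrier was expected to lie above that of a simple parent ether. The forecaster judged the carbon-oxygen bond to be weak, and it expected the cleavage of O5-C8 to run ahead of the closure of C2-C3. The transition state was expected to lie about midway.

Now follow the path from the reactant end. Two conventions come first: barriers are counted from the minimum at the reactant end of the path; unless something else is named they are given in electronic energy, in the gas phase, at B3LYP-D3(BJ)/def2-SVP. In addition, the charges are IAO charges and the bond orders are of Wiberg's kind, in the IAO basis.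

Look at the distance between the two carbon ends and at the ether bond where the stretch opens: 3% into the stretch of the path in which the bonds change, the electronic energy at B3LYP-D3(BJ)/def2-SVP in the gas phase stands at 16.1 kcal/mol above the minimum at the reactant end of the path; C2-C3 is 2.74 Å long (bond order 0.03), O5-C8 is 1.47 Å long (0.88).

How high is the top? The calculation finds a 29.1 kcal/mol barrier in electronic energy above the minimum at the reactant end of the path at B3LYP-D3(BJ)/def2-SVP in the gas phase. On the same geometry a second level gives a 35.5 kcal/mol barrier in electronic energy above the minimum at the reactant end of the path at ωB97M-V/def2-TZVP//B3LYP-D3(BJ)/def2-SVP in the gas phase. On the height, the blind forecast of 34.0 kcal/mol for the barrier in electronic energy above the minimum at the reactant end of the path at B3LYP-D3(BJ)/def2-SVP in the gas phase was 4.9 kcal/mol too high.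

Where along the stretch does the top stand? There the transition state comes at 43% of the stretch of the path in which the bonds change. The blind forecast that the transition state would be central holds: judged by how far the bond changes have come, the transition state is central.

Which of the two bonds has come further at that place? In the optimised structure, at the transition state, O5-C8 is further along than C2-C3. As to the sequence over the whole path, the blind forecast that O5-C8 would change before C2-C3 along the path has the numbers leaning for it: they put O5-C8 ahead at the transition state, though not by enough on every measure for a firm call.

Next look at the same two bonds near the product end, where the ketone and the vinyl group are to be found: 96% into the stretch of the path in which the bonds change, the electronic energy at B3LYP-D3(BJ)/def2-SVP in the gas phase stands at 0.2 kcal/mol below the minimum at the reactant end of the path; C2-C3 is 1.73 Å long (bond order 0.88), O5-C8 is 2.40 Å long (0.04).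

Concerning the form of the profile, the blind forecast that the path would run in one stage holds: the path has a single stage.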